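`CC[C@@H:7](C(=O)OC)[CH2:8][O:9][C:4](SC)=[S:6]`

C7 carries the hydrogen H7, an ethyl group, a methyl ester group and the methylene carbon C8. C8 is bonded to O9, and O9 to C4, which bears the doubly bonded sulfur S6 and a methylthio group. The step as drawn is `CC[C@@H:7](C(=O)OC)[CH2:8][O:9][C:4](SC)=[S:6]>>CC[C:7](C(=O)OC)=[CH2:8].CS[C:4](=[O:9])[SH:6]`.

Which bonds must change? C8-O9 breaks, H7-C7 breaks, and H7-S6 forms. In the drawing, C7-C8 rises to a double bond, O9-C4 rises to a double bond, and C4-S6 drops to a single bond.

The step drawn here, read from left to right, is a Chugaev elimination.

Where was the saddle point found? The saddle point and the minima on both sides were optimised at B3LYP-D3(BJ)/def2-SVP, and every other level here is a single point on those structures. At the saddle point, the reacting atoms form a ring of six atoms.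

What does each change of level do to the barrier of this step? What follows is electronic energy at B3LYP-D3(BJ)/def2-SVP in the gas phase, with each barrier counted from the reactant at its lowest located minimum, wherever nothing else is named. Taking the levels in turn, with B3LYP-D3(BJ)/def2-SVP as the reference, PBE0-D3(BJ)/def2-SVP//B3LYP-D3(BJ)/def2-SVP gives a barrier, counted from the reactant at its lowest located minimum, that is 1.5 kcal/mol higher, in electronic energy in the gas phase. The next level differs from that one in its basis set, and with B3LYP-D3(BJ)/def2-SVP as the reference, PBE0-D3(BJ)/def2-TZVP//B3LYP-D3(BJ)/def2-SVP moves the barrier, counted from the reactant at its lowest located minimum, by no more than 0.1 kcal/mol, in electronic energy in the gas phase: the two values count as about the same. The last level has a functional and a basis set of its own, and with B3LYP-D3(BJ)/def2-SVP as the reference, M06-2X/6-311+G(d,p)//B3LYP-D3(BJ)/def2-SVP gives a barrier, counted from the reactant at its lowest located minimum, that is 6.3 kcal/mol higher, in electronic energy in the gas phase.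

How high, then, is the barrier at each level? The optimisation level itself yields a barrier that comes to 35.7 kcal/mol in electronic energy above the reactant at its lowest located minimum at B3LYP-D3(BJ)/def2-SVP in the gas phase. The first single point gives a barrier that comes to 37.2 kcal/mol in electronic energy above the reactant at its lowest located minimum at PBE0-D3(BJ)/def2-SVP//B3LYP-D3(BJ)/def2-SVP in the gas phase. From the second comes a barrier that comes to 35.8 kcal/mol in electronic energy above the reactant at its lowest located minimum at PBE0-D3(BJ)/def2-TZVP//B3LYP-D3(BJ)/def2-SVP in the gas phase. The third single point gives a barrier that comes to 42.0 kcal/mol in electronic energy above the reactant at its lowest located minimum at M06-2X/6-311+G(d,p)//B3LYP-D3(BJ)/def2-SVP in the gas phase.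

What lies between the reactant and the two products? The optimisation level yields a 12.4 kcal/mol reaction energy in electronic energy between the separate, relaxed molecules of the two sides at B3LYP-D3(BJ)/def2-SVP in the gas phase. The first single point gives a 15.9 kcal/mol reaction energy in electronic energy between the separate, relaxed molecules of the two sides at PBE0-D3(BJ)/def2-SVP//B3LYP-D3(BJ)/def2-SVP in the gas phase. From the second comes a 10.9 kcal/mol reaction energy in electronic energy between the separate, relaxed molecules of the two sides at PBE0-D3(BJ)/def2-TZVP//B3LYP-D3(BJ)/def2-SVP in the gas phase. The third single point gives a 12.3 kcal/mol reaction energy in electronic energy between the separate, relaxed molecules of the two sides at M06-2X/6-311+G(d,p)//B3LYP-D3(BJ)/def2-SVP in the gas phase.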